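Bonds to make in `C[C:5]#[N+:3][N-:2]c1ccccc1.C[CH:9]=[O:6]>>C[C:5]1=[N:3][N:2](c2ccccc2)[C@H:9](C)[O:6]1`: C5-O6 joins the carbon end of the nitrile imine to the carbonyl oxygen, and N2-C9 joins its nitrogen end to the carbonyl carbon. No bond between the labelled atoms is gone outright on the right-hand side.

As drawn, from left to right, this step is a 1,3-dipolar cycloaddition of a nitrile imine to a carbonyl group.

Left side, molecule one: `C[C:5]#[N+:3][N-:2]c1ccccc1`, the nitrile imine, with C5-N3 drawn as a triple bond, a formal plus charge on N3 and a formal minus charge on N2. Left side, molecule two: `C[CH:9]=[O:6]`, acetaldehyde, with O6-C9 as its carbonyl double bond. Substituents to keep in mind at the reacting atoms: a methyl group on C5, a phenyl ring on N2, and a methyl group and a hydrogen on C9. Right side: `C[C:5]1=[N:3][N:2](c2ccccc2)[C@H:9](C)[O:6]1`, one neutral molecule built on a five-membered ring of O6, C5, N3, N2 and C9. C5-N3 drops to a double bond, the one double bond left in that ring. O6-C9 drops to a single bond. Neither formal charge remains in the product as drawn. C9 is a stereocentre on the right, drawn as one configuration, and neither molecule on the left has a stereocentre.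

The class is one in which two molecules become one; for both reaction energies the reactant side's energy is taken off the product side's: a difference between the separate, relaxed molecules of the two sides; geometries, harmonic frequencies and energies are all computed at B3LYP-D3(BJ)/def2-SVP in the gas phase; 298.15 K, every species an ideal gas at 1 atm. The electronic reaction energy of this step, -53.8 kcal/mol, becomes -34.4 kcal/mol in free energy: the correction amounts to +19.4 kcal/mol. By itself the entropy term is +15.7 kcal/mol: of two molecules' translation and rotation only one molecule's is left in the product; beside the entropy term stands +3.7 kcal/mol of zero-point energy and thermal enthalpy. For the 22,021 computed steps of whatever class in which two molecules become one, the largest with 28 non-hydrogen atoms, the middle one of the corrections is +18.1 kcal/mol; four in five stay between +16.1 kcal/mol and +19.7 kcal/mol; for a similar step of a class not counted here: add 18.1 kcal/mol to its electronic reaction energy; margin 2.0 kcal/mol. That count is mostly of cycloadditions, though, and a whole class of any kind can lie outside its margin, often at about 15 kcal/mol. In this class by itself 67 steps are counted: a median correction of +19.0 kcal/mol, with four in five from +17.7 kcal/mol to +20.1 kcal/mol; this step lies inside that range. On a further step of the class the estimate of the reaction energy in free energy is its electronic reaction energy plus 19.0 kcal/mol, give or take 1.3 kcal/mol, as far as that range reaches from the median; what the margin covers is the correction's spread, not the error of a reaction energy. For this step the count of molecules alone leads to -35.7 kcal/mol, the calculation to -34.4 kcal/mol: a gap of 1.3 kcal/mol, inside the count's margin of 2.0 kcal/mol. With the class's median instead, -53.8 kcal/mol plus 19.0 kcal/mol makes -34.8 kcal/mol, 0.4 kcal/mol away from the computed -34.4 kcal/mol, inside the class's margin of 1.3 kcal/mol; here the class's rule comes nearer.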